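The amine oxide `C[N+:2](C)([O-:3])[CH2:1][CH2:7]C#N` carries two methyl groups, O3 and a cyanoethyl chain on N2, which bears the formal positive charge while O3 bears the formal negative one. The reaction as drawn is `C[N+:2](C)([O-:3])[CH2:1][CH2:7]C#N>>C[N:2](C)[OH:3].N#C[CH:7]=[CH2:1]`. As drawn, from left to right, this step is a Cope elimination. C1 is the methylene carbon on N2, and its neighbour C7 holds the cyano group and H7. Three drawn bonds change: H7-C7 breaks, C1-N2 breaks, and H7-O3 forms. The oxygen that receives H7 is bonded to N2, the nitrogen that gives up C1. In the neutral hydroxylamine `C[N:2](C)[OH:3]`, O3 bears the former H7 and N2 carries no formal charge. C7-C1 rises to a double bond in acrylonitrile `N#C[CH:7]=[CH2:1]`, where C1 is a methylene end. Barriers from the reactant at its lowest located minimum, in electronic energy, in the gas phase, on geometries optimised at B3LYP-D3(BJ)/def2-SVP. Between M06-2X/def2-TZVP and ωB97M-V/def2-TZVP this step's barrier moves by +0.2 kcal/mol: from 16.3 kcal/mol to 16.5 kcal/mol. The median move among 81 steps of its class computed alike is -0.7 kcal/mol; eight of ten are found in the span from -1.0 kcal/mol to 0.0 kcal/mol: this step lies over the upper end of that span. The barrier at ωB97M-V/def2-TZVP of a next step computed alike is estimated by its barrier at M06-2X/def2-TZVP with the class's median added, give or take 0.7 kcal/mol: among the steps counted the allowance covered eight of ten or more. Left as it stands, this step's 16.3 kcal/mol at M06-2X/def2-TZVP lies 0.2 kcal/mol from its barrier at ωB97M-V/def2-TZVP; after the median is added the sum, 15.6 kcal/mol, stands 0.9 kcal/mol away, outside the allowance; on this step the median added makes the miss larger, not smaller. This step belongs to the 81 steps counted.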